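Exam question: for the step `CC(C)C[C:8]1=[CH:6][C@@H:4](C)[O:1][C:3](=O)[CH2:7]1>>CC(C)C[C:8](/[CH:6]=[CH:4]/C)=[CH2:7].O=[C:3]=[O:1]`, which bonds change, and how high is its barrier?

Two bonds have to break, C7-C3 and C4-O1, and no bond has to form between atoms that stand apart in the reactant. What has to be made is double-bond character: C7-C8 rises to a double bond, C6-C4 rises to a double bond and O1-C3 rises to a double bond, while C8-C6 drops to a single bond.

The reactant `CC(C)C[C:8]1=[CH:6][C@@H:4](C)[O:1][C:3](=O)[CH2:7]1` is a lactone with a six-membered ring. Going round that ring, C3 is the carbonyl carbon, O1 is the ring oxygen bonded to C3 and C4, C4 carries one hydrogen and the methyl group, C6 carries one hydrogen and is double-bonded to C8, C8 carries the isobutyl group, and C7 is the methylene carbon that joins C8 to C3.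

C4-O1 and C7-C3 are the two ring bonds on either side of O1-C3, so cutting them lifts out three atoms: O1, C3 and the carbonyl oxygen. These three leave as carbon dioxide, `O=C=O`. The remaining ring atoms stay joined as a chain of four carbons, C7, C8, C6 and C4, which is the diene `[CH2:7]=[C:8](/[CH:6]=[CH:4]/C)CC(C)C`. Every hydrogen stays on its carbon, the isobutyl group stays on C8 and the methyl group stays on C4. C4 is a stereocentre in the reactant and an alkene carbon in the diene. One neutral molecule gives two neutral molecules. Counted as drawn, the reactant holds two double bonds, the ring one at C8-C6 and the carbonyl one, and the products hold four: C7-C8 and C6-C4 in the diene and both carbon-oxygen bonds in carbon dioxide.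

Each number in a solvent rests on single points at the gas-phase geometries, in electronic energy at B3LYP-D3(BJ)/def2-SVP, and is set against the gas phase; the barrier is counted from the minimum at the reactant end of the path; up to 0.5 kcal/mol counts as about the same. The calculation finds a barrier of 34.0 kcal/mol in the gas phase. The conductor-like model lowers the barrier by 3.7 kcal/mol in acetonitrile and lowers it by 1.9 kcal/mol in toluene. SMD lowers the barrier by 2.9 kcal/mol in acetonitrile and lowers it by 1.2 kcal/mol in toluene. For acetonitrile SMD leaves the barrier 0.8 kcal/mol above the conductor-like model's, the larger of the two gaps between the models. Charges are IAO charges. The labelled atoms are the ring atoms as drawn, C8, C6, C4, O1, C3 and C7: C7-C3 and C4-O1 break, C7-C8, C6-C4 and O1-C3 rise to double bonds, and C8-C6 drops to a single bond. The labelled atoms bear 0.21 e more charge, whatever its sign, at the transition state than at the reactant end of the path. Of every 100 steps computed alike whose labelled atoms bear over 0.10 e more charge, signs aside, at the transition state, acetonitrile in the conductor-like model lowers the barrier in 64, leaves it about the same in 21 and raises it in 15: this step is one of the 64 with the lower barrier; in SMD acetonitrile lowers this step's barrier.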